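`C[Si:6](C)(C)[N:8](c1cccc(Cl)c1)[CH:7]=[O:5]>>C[Si:6](C)(C)[O:5]/[CH:7]=[N:8]/c1cccc(Cl)c1`

`C[Si:6](C)(C)[N:8](c1ccc(C#N)cc1)[CH:7]=[O:5]>>C[Si:6](C)(C)[O:5]/[CH:7]=[N:8]/c1ccc(C#N)cc1`

The pair shown is made of two reactions of a single class: from left to right as drawn, a 1,3-shift of a silyl group from nitrogen to oxygen each time.

The 3-chlorophenyl member and the 4-cyanophenyl member share their reacting atoms: Si6, which carries three methyl groups, O5, C7 and N8. On the left-hand side of each reaction stands a formamide: C7 carries one hydrogen and a double bond to O5, and N8 holds C7, the aryl ring and the trimethylsilyl group. On the right-hand side stands its isomer: the trimethylsilyl group sits on O5, O5 is bonded to C7, and C7 is double-bonded to N8, which holds the aryl ring. Si6-O5 is the new bond, and Si6-N8 is gone, in both members. C7-O5 drops to a single bond, and N8-C7 rises to a double bond. The one group that is changed is the aryl ring on N8: 3-chlorophenyl in one member, 4-cyanophenyl in the other. On both sides of each reaction that ring sits directly on N8, an atom whose bonds change. The chlorine stands meta to the ring carbon bonded to N8, the cyano group para to it. Each of the two stands further off, with no bond to Si6, O5, C7 or N8.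

The reaction energies compared are electronic ones, for the gas phase; right-hand side less left-hand side, taken between the reactant and the product, each at its lowest located minimum: that is either member's reaction energy; the same structures, those optimised at B3LYP-D3(BJ)/def2-SVP, are used at both levels; lower means further towards the negative; at 1.0 kcal/mol or less apart, two reaction energies are too close to call.

At B3LYP-D3(BJ)/def2-SVP the 3-chlorophenyl member shows a reaction energy of 2.1 kcal/mol, the 4-cyanophenyl member one of 0.9 kcal/mol; the 4-cyanophenyl member's reaction energy is the lower of the two, by 1.2 kcal/mol.

The reaction energies at B3LYP-D3(BJ)/def2-TZVP are 0.5 kcal/mol (the 3-chlorophenyl member) and -0.6 kcal/mol (the 4-cyanophenyl member); the two differ by 1.1 kcal/mol, with the 4-cyanophenyl member the lower.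

The 4-cyanophenyl member's reaction energy less the 3-chlorophenyl member's equals the energy of an exchange on paper, in which the 4-cyanophenyl member's reaction runs forwards and the 3-chlorophenyl member's backwards.

Between B3LYP-D3(BJ)/def2-SVP and B3LYP-D3(BJ)/def2-TZVP the shifts in reaction energy are -1.6 kcal/mol for the 3-chlorophenyl member, -1.5 kcal/mol for the 4-cyanophenyl member; the difference was -1.2 kcal/mol and becomes -1.1 kcal/mol: a change of 0.1 kcal/mol.

In this class, where 244 pairs of 171 reactions are counted, one reaction energy shifts by 1.7 kcal/mol and a pair's difference by 0.2 kcal/mol (median sizes); in eight pairs out of ten the difference changes by 0.6 kcal/mol at most; for the 119 pairs that can be ranked at B3LYP-D3(BJ)/def2-SVP, the ranking at B3LYP-D3(BJ)/def2-TZVP is the same in 104, reversed in none and too close to call in 15; that count includes this pair.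

On a further pair from this class, no correction is applied: the difference at B3LYP-D3(BJ)/def2-SVP is taken over at B3LYP-D3(BJ)/def2-TZVP, and eight times out of ten that misses by 0.6 kcal/mol or less; of the 119 ranked pairs the ranking survives in 104; single reaction energies are shifted at least twice as much, 1.7 kcal/mol against 0.2 kcal/mol in the median; the counts compare one setting with the other and give no verdict on either level.

In this pair the difference changes by 0.1 kcal/mol, within the rule's 0.6 kcal/mol; at B3LYP-D3(BJ)/def2-SVP as at B3LYP-D3(BJ)/def2-TZVP, the lower reaction energy belongs to the 4-cyanophenyl member.

How often such an estimate holds was counted on some computed cases of the class; for further cases it may hold less often.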